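`C[C:3]#[N+:7][C-:6](C)C.C[N:9]=[CH2:2]`

What changes in this ring closure when the group on C3 is swapped from one member to the next?

Good question, and the place to begin is the drawing. Take the methyl member, `C[C:3]#[N+:7][C-:6](C)C`. C3 bears one methyl group and is joined by a triple bond to N7, which has a formal positive charge. C6, on the other side of N7, bears two methyl groups and a formal negative charge. The molecule it meets, `C[N:9]=[CH2:2]`, has a methyl group on N9 and two hydrogens on C2, with a double bond between those two atoms.

Now read the whole reaction as drawn: `C[C:3]#[N+:7][C-:6](C)C.C[N:9]=[CH2:2]>>C[C:3]1=[N:7][C:6](C)(C)[N:9](C)[CH2:2]1`. Two bonds form, C3-C2 and C6-N9, while C3-N7 drops to a double bond and C2-N9 drops to a single bond. The product, `CC1=NC(C)(C)N(C)C1`, holds a five-membered ring. All six members make these bonds at these atoms.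

What differs is one group, and it sits directly on C3, at one end of the new bond C3-C2. C2, C6, N7 and N9 carry the same groups in every member. As drawn, the members fall into three sets. The hydrogen member, `[CH:3]#[N+:7][C-:6](C)C`, has a hydrogen on C3. The methyl, propyl and isopropyl members have a saturated carbon on C3, and in the isopropyl member, `C[C-:6](C)[N+:7]#[C:3]C(C)C`, that carbon is branched. The 4-chlorophenyl member, `C[C-:6](C)[N+:7]#[C:3]c1ccc(Cl)cc1`, and the 4-fluorophenyl member, `C[C-:6](C)[N+:7]#[C:3]c1ccc(F)cc1`, have a benzene ring on C3, with the halogen at the para position of that ring.

How high is the barrier in each case? One convention covers the energies from here on: unless the sentence names something else, read every energy as electronic energy at ωB97M-V/def2-TZVP on geometries from B3LYP-D3(BJ)/def2-SVP in the gas phase and every barrier as measured from the separated molecules. Set the hydrogen member beside the propyl member, and in the calculation the barrier in electronic energy above the separated molecules at ωB97M-V/def2-TZVP//B3LYP-D3(BJ)/def2-SVP in the gas phase for the propyl member, 1.6 kcal/mol, is lower than that for the hydrogen member, 2.7 kcal/mol. Now take the methyl member beside the 4-chlorophenyl member: the barrier in electronic energy above the separated molecules at ωB97M-V/def2-TZVP//B3LYP-D3(BJ)/def2-SVP in the gas phase for the methyl member, 1.8 kcal/mol, and that for the 4-chlorophenyl member, 1.7 kcal/mol, are about the same. Two members remain, and the barrier in electronic energy above the separated molecules at ωB97M-V/def2-TZVP//B3LYP-D3(BJ)/def2-SVP in the gas phase for the isopropyl member, 1.4 kcal/mol, and that for the 4-fluorophenyl member, 1.6 kcal/mol, are about the same. The six barriers cover a range of 1.3 kcal/mol between the lowest and the highest value of the barrier in electronic energy above the separated molecules at ωB97M-V/def2-TZVP//B3LYP-D3(BJ)/def2-SVP in the gas phase in the series.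

Which other quantity changes from member to member along with these barriers? Take one at a time, beginning with the energy of the whole reaction. The calculation places the members in rising order of the reaction energy in electronic energy between the separate, relaxed molecules of the two sides at ωB97M-V/def2-TZVP//B3LYP-D3(BJ)/def2-SVP in the gas phase: the isopropyl member, -71.1 kcal/mol, and the methyl member, -71.1 kcal/mol, and the propyl member, -70.9 kcal/mol, and the 4-chlorophenyl member, -70.4 kcal/mol, and the 4-fluorophenyl member, -70.3 kcal/mol, about the same; the hydrogen member, -68.4 kcal/mol.

Next comes the atom that carries the varied group. The charges are IAO charges and the bond orders are of Wiberg's kind, in the IAO basis, at B3LYP-D3(BJ)/def2-SVP. At C3 the members stand in rising order of the charge on C3 at the transition state: the hydrogen member, -0.14 e; the 4-chlorophenyl member, -0.02 e, and the 4-fluorophenyl member, -0.02 e, about the same; the isopropyl member, 0.01 e, and the propyl member, 0.01 e, and the methyl member, 0.02 e, about the same.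

What about the atoms at the far ends of the two new bonds? The hydrogen member has C2 with a charge of -0.12 e at the transition state of the hydrogen member and N9 with a charge of -0.35 e. The methyl member has C2 with a charge of -0.13 e at the transition state of the methyl member and N9 with a charge of -0.35 e.

How far have the new bonds come by that point? C3-C2 stands at 30% of its change in bond order at the transition state of the hydrogen member, and C6-N9 stands at 19% of its change in bond order. Beside these, C3-C2 stands at 28% of its change in bond order at the transition state of the methyl member, and C6-N9 stands at 17% of its change in bond order.

And where does the saddle point stand on the path as a whole? The transition state is early in all six members.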